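`N/[CH:3]=[CH:2]\O[C:4](=O)[CH3:6]`

Notes on the ring of four atoms, C2, C3, C6 and C4, that the reacting atoms form at the saddle point of this step: `N/[CH:3]=[CH:2]\O[C:4](=O)[CH3:6]>>N[C@H:3]([C@@H:2]1O[C:4]1=O)[CH3:6]`. The bonds that change in this step: two carbon-carbon bonds form, a carbon-carbon bond breaks and a carbon-carbon double bond becomes a single bond; the members of its class, steps that start from one molecule, drawn from a public data set and recomputed here, share this pattern. In the steps of one class the same bonds change and the same ones share an atom; the members have at most 10 non-hydrogen atoms. The reactant is one molecule, the acetate ester of an enol that also carries an amino group. C2 and C3 are the two carbons of its double bond. C2 bears one hydrogen and the ester oxygen, C3 bears one hydrogen and the amino group, and as drawn the ester oxygen and the amino group stand on the same side of that double bond. C4 is the carbonyl carbon of the ester, bonded to the ester oxygen, the carbonyl oxygen and the methyl carbon C6. The methyl group changes its carbon: C6-C4 breaks and C6-C3 forms. C4-C2 is a new bond, and C2-C3 drops to a single bond. New in the product is a three-membered ring of C2, the ester oxygen and C4. C4 now bears the ring oxygen, the carbonyl oxygen and C2. C2 bears hydrogen, the ring oxygen, C4 and C3. C3 bears hydrogen, the amino group, the methyl group and C2, and the drawing gives both C2 and C3 a defined configuration. One level throughout, B3LYP-D3(BJ)/def2-SVP, gas phase, geometries and harmonic frequencies included; in this class one molecule passes through the saddle point; each barrier is taken from the minimum at the reactant end of the path. The energy that vibrations keep at absolute zero, the zero-point energy, differs between starting point and saddle point: that difference is added to the electronic barrier. A correction of -2.5 kcal/mol leads from this step's barrier of 95.5 kcal/mol in electronic energy to 93.0 kcal/mol with zero-point energy. 257 of this class's steps give a median correction of -2.0 kcal/mol; their middle four fifths span -3.1 kcal/mol to -1.3 kcal/mol; the step told here lies inside that range. With 2.0 kcal/mol taken off, the electronic barrier met the barrier with zero-point energy within 1.1 kcal/mol in at least four of five counted steps; the same serves for a further step of the class. 95.5 kcal/mol less 2.0 kcal/mol leaves 93.5 kcal/mol; computed: 93.0 kcal/mol; the gap, 0.5 kcal/mol, lies inside the margin.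

How often such an estimate holds was counted on some computed cases of the class; for further cases it may hold less often.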